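How high a barrier stands between the substrate and the tert-butyl radical in this step? Nothing can be said of it until the structures have been read. The reaction as drawn is `c1(C(N(NC(c2ccc(cc2)CC)=O)C(C)(C)C)=O)cc(cc(c1)[CH:1]=[CH2:5])C.C[C:8](C)C>>c1c(ccc(CC)c1)C(=O)NN(C(C)(C)C)C(=O)c1cc(cc(C)c1)[CH:1][CH2:5][C:8](C)(C)C`. What happens here is an attack of a carbon radical at the methylene end of a vinyl arene.

Take the drawing atom by atom. C8 is the radical carbon, and it bears three methyl groups. C5 is the methylene end of the vinyl group, with two hydrogens, and C1 is the vinyl carbon with one hydrogen, bonded to the ring. That ring also carries a methyl group and a carbonyl group on a nitrogen that bears a tert-butyl group. One new bond is drawn, C5-C8, and nothing breaks. C5-C1 becomes single, and in the product C1 bears the radical.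

What has to be known about the saddle point? How far apart do C5 and C8 stand there, and how long is C5-C1? The calculation shows C5-C8 measuring 2.31 Å in the transition state, with C5-C1 at 1.35 Å at the transition state. A single length settles nothing. What stands on either side of it? For the alkene bond, the computed structures hold a C5-C1 distance of 1.33 Å at the start of the path and a C5-C1 distance of 1.49 Å at the end of the path. The new bond shows C5-C8 at 1.55 Å at the path's product end.

Only now can the energy be asked about. For the energies, gas-phase free energy (low modes treated after Grimme, 298 K, 1 atm) is meant, counted from the partners' complex. The neural network potential OrbMol v2 supplied the energies and geometries. How high is the climb, then? This step has a barrier of 7.2 kcal/mol. And where does the step finish? The calculation assigns it a -22.0 kcal/mol reaction energy from the first minimum to the last. Only one starting arrangement and conformer of the partners was followed. The potential aims to copy ωB97M-V/def2-TZVPD.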